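`C[Si](C)(C)C/C=[C:5]1/[CH2:1][C:2](=O)[O:4]1`

What becomes of the bonds C1-C5, C2-O4, C1-C2 and O4-C5 in `C[Si](C)(C)C/C=[C:5]1/[CH2:1][C:2](=O)[O:4]1>>C[Si](C)(C)CC=[C:5]=[O:4].O=[C:2]=[CH2:1]`?

As drawn, from left to right, this step is a [2+2] cycloreversion of a 4-alkylidene beta-lactone to two ketenes.

C1-C5 and C2-O4 have to break, and these two bonds lie on opposite sides of the ring. The other two ring bonds, C1-C2 and O4-C5, remain, and each rises to a double bond. No bond forms between atoms that are apart in the reactant.

The reactant holds one four-membered ring, made up of C1, C2, O4 and C5 in that order. C1 is a methylene carbon, bonded to C2 and C5 and bearing two hydrogens. C2 is a carbonyl carbon: it bears a doubly bonded oxygen outside the ring, and its single bonds go to C1 and to the ring oxygen O4. O4 links C2 to C5. C5 bears no hydrogen; beside its single bonds to C1 and O4, it has a double bond to an alkene carbon outside the ring. That alkene carbon bears one hydrogen and a methylene group, and the methylene group ends at a silicon atom with three methyl groups on it.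

The new double bond C1-C2 makes the unsubstituted ketene, in which C2 bears the former carbonyl oxygen and C1 bears its two hydrogens. The new double bond O4-C5 makes the second ketene: O4 is now a terminal oxygen, and C5 bears double bonds to O4 and to the alkene carbon, which still carries the silicon-bearing methylene group.

In this class one molecule passes through the saddle point; level, geometries and harmonic frequencies: B3LYP-D3(BJ)/def2-SVP, gas phase; both barriers count from the reactant at its lowest located minimum.

The energy that vibrations keep at absolute zero, the zero-point energy, differs between starting point and saddle point: that difference is added.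

48.8 kcal/mol in electronic energy, 46.1 kcal/mol with zero-point energy: a correction of -2.7 kcal/mol.

55 reactions of the class are counted: their median correction is -2.8 kcal/mol, and four of five run from -3.1 kcal/mol to -2.6 kcal/mol.

A margin of 0.3 kcal/mol around the electronic barrier less 2.8 kcal/mol took in at least four in five of these reactions: keep it for a further reaction.

What the median correction gives here, 46.0 kcal/mol, misses the computed 46.1 kcal/mol by 0.1 kcal/mol: inside the margin.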